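A: The forecaster saw the structures, the bonds that change, the level and the medium. It saw none of the calculation's numbers. The step as drawn is `C[B:5](C)[C@@H:4]1[CH:2]=[CH:7][C:6](c2ccoc2)=[CH:9]1>>C[B:5](C)[C@H:2]1[CH:4]=[CH:9][C:6](c2ccoc2)=[CH:7]1`.

B: What can be read off the drawing?

A: Boron carries two methyl groups and sits on C4, the saturated carbon of a five-membered ring. The furyl group stands on C6, and C2 and C4 are bonded to each other. B5-C4 breaks and B5-C2 forms. C4-C9 rises to a double bond and C2-C7 drops to a single bond. C7-C6 rises to a double bond and C6-C9 drops to a single bond. As drawn, from left to right, this step is a [1,5]-sigmatropic shift of a boryl group around a cyclopentadiene ring. The two sides of this step are mirror images of one molecule, which a drawing without stereo marks does not show: the step is degenerate.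

B: Then what did the forecaster make of the barrier?

A: The forecaster reasoned that the empty orbital on boron would already overlap with C2 in the reactant. The forecaster pictured a three-centre saddle point with boron bridging C2 and C4 above the ring. The forecaster reasoned that no bond would be fully broken before the new one started to form. The forecaster expected an easy shift from that.

B: And the geometry of that saddle point?

A: Reactant and product should lie very close in energy. The furyl group should treat C2 and C4 alike. The forecaster inferred a saddle point almost exactly midway. Both partial bonds should be stretched to similar lengths. The forecaster judged the transition state central.

B: How high is the climb in the calculation, then?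

A: Unless something else is named, an energy here is a free energy (harmonic, 1 M) at ωB97M-V/def2-TZVP on geometries from B3LYP-D3(BJ)/def2-SVP in the gas phase, and a barrier is counted from the reactant at its lowest located minimum. For this shift the calculation gives a barrier in free energy (harmonic, 1 M) above the reactant at its lowest located minimum at ωB97M-V/def2-TZVP//B3LYP-D3(BJ)/def2-SVP in the gas phase that comes to 5.5 kcal/mol. The blind forecast of 14.0 kcal/mol for the barrier in free energy (harmonic, 1 M) above the reactant at its lowest located minimum at ωB97M-V/def2-TZVP//B3LYP-D3(BJ)/def2-SVP in the gas phase lies 8.5 kcal/mol over the calculated value.

B: Is the structure at the top a genuine saddle point?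

A: The optimised structure has a single imaginary frequency of 297i cm-1.

B: How do the two bonds share that motion?

A: Of the stretching of the two forming and breaking bonds in the imaginary mode, B5-C2 makes up 48%. Of the stretching of the two forming and breaking bonds in the imaginary mode, B5-C4 makes up 52%.

B: Take the bond that breaks.

A: The computed path opens with B5-C4 measuring 1.61 Å at the reactant end of the path and reaches B5-C4 measuring 1.80 Å at the transition state. The forecast of 1.97 Å for B5-C4 is 0.17 Å longer than the calculated value.

B: And the bond that forms?

A: The computed path ends with B5-C2 measuring 1.61 Å at the product end of the path, and the step passes through B5-C2 measuring 1.79 Å at the transition state. The forecast of 1.98 Å for B5-C2 is 0.19 Å longer than the calculated value.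

B: How far have the bonds come at that point, judged by their orders?

A: Charges are IAO charges and bond orders are Wiberg bond orders in the IAO basis, at B3LYP-D3(BJ)/def2-SVP. The two boron-carbon bonds show a bond order of 0.53 for B5-C2 at the transition state and a bond order of 0.52 for B5-C4. Around the ring stand a bond order of 1.30 for C4-C9 and a bond order of 1.29 for C2-C7. Beside them stand a bond order of 1.39 for C7-C6 and a bond order of 1.39 for C6-C9.

B: What about the charges on the three atoms in play?

A: On boron the path holds a charge of 0.34 e on B5 at the reactant end of the path and then a charge of 0.29 e on B5 at the transition state. For C4 it holds a charge of -0.23 e on C4 at the reactant end of the path and then a charge of -0.19 e on C4 at the transition state. For C2 it holds a charge of -0.14 e on C2 at the reactant end of the path and then a charge of -0.19 e on C2 at the transition state.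

B: And the share of each bond's change in order?

A: B5-C2 has made 55% of its change in bond order. B5-C4 has made 48% of its change in bond order. On average the two forming and breaking bonds stand at 52% of their change in bond order.

B: Which kind of transition state does that make it?

A: The blind forecast that the transition state would be central holds: this is a central transition state.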